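`N#CC/C=[C:7]1/[CH2:5][C:6](=O)[O:4]1`

Of the bonds C5-C7, C6-O4, C5-C6 and O4-C7 in `N#CC/C=[C:7]1/[CH2:5][C:6](=O)[O:4]1>>N#CCC=[C:7]=[O:4].O=[C:6]=[CH2:5]`, which have to break, which have to gain order, and what barrier does the step carry?

The step drawn here, read from left to right, is a [2+2] cycloreversion of a 4-alkylidene beta-lactone to two ketenes.

C5-C7 and C6-O4 have to break, two bonds on opposite sides of the ring. C5-C6 and O4-C7, the other two ring bonds, are present in the reactant already and stay as links. The reactant `N#CC/C=[C:7]1/[CH2:5][C:6](=O)[O:4]1` is a four-membered ring, and going round it one meets C7, C5, C6 and O4. C5 is a methylene carbon with two hydrogens, bonded to C7 and C6. C6 is the carbonyl carbon of the lactone: it bears an oxygen outside the ring by a double bond and the ring oxygen O4 by a single bond. O4 links C6 to C7. Outside the ring, C7 has a double bond to an unlabelled carbon. That alkene carbon bears one hydrogen and a methylene group, and the methylene group ends in the cyano group. The alkene carbon, the methylene group and the cyano group all stand outside the list of changing bonds, as does the carbonyl oxygen on C6.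

With both breaks made, the ring is gone and two molecules stand in its place. C5-C6 rises to a double bond in `[CH2:5]=[C:6]=O`, where C6 now bears two double bonds, one to C5 and one to its carbonyl oxygen, and C5 remains a methylene end. O4-C7 rises to a double bond in `N#CCC=[C:7]=[O:4]`, where C7 now bears two double bonds, one to O4 and one to the alkene carbon, which still carries its chain.

Barriers from the reactant at its lowest located minimum, in electronic energy, in the gas phase, on geometries optimised at B3LYP-D3(BJ)/def2-SVP. This step's barrier reads 46.9 kcal/mol at B3LYP/def2-SVP and 46.0 kcal/mol at B3LYP-D3(BJ)/def2-SVP, a move by -0.9 kcal/mol. For that change the class's median is -1.3 kcal/mol over 42 steps computed alike; eight of ten lie between -1.9 kcal/mol and -1.0 kcal/mol; this step lies over the upper end of that span. For a next step of this class computed alike: add the class's median to the barrier at B3LYP/def2-SVP and allow for 0.6 kcal/mol: in eight of ten or more of these steps the sum lay that near the barrier at B3LYP-D3(BJ)/def2-SVP. For this step the sum is 45.6 kcal/mol and the barrier at B3LYP-D3(BJ)/def2-SVP 46.0 kcal/mol: 0.4 kcal/mol apart, within the allowance; the allowance is the longer of the span's two sides, so a step beyond the span's nearer end can still lie within the allowance; taken as it is, the barrier at B3LYP/def2-SVP misses that at B3LYP-D3(BJ)/def2-SVP by 0.9 kcal/mol; this step is itself among the 42 steps counted.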